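`CC(C)(C)[C:9]#[N+:4][N-:3]C.C[C:8]#[CH:6]`

Two bonds have to be made in this step, C9-C6 and N3-C8, and the reaction as drawn is `CC(C)(C)[C:9]#[N+:4][N-:3]C.C[C:8]#[CH:6]>>CC(C)(C)[c:9]1[n:4][n:3](C)[c:8](C)[cH:6]1`.

As drawn, from left to right, this step is a 1,3-dipolar cycloaddition of a nitrile imine to an alkyne.

In `CC(C)(C)[C:9]#[N+:4][N-:3]C`, C9 carries the tert-butyl group and is triple-bonded to N4, which bears the formal positive charge. N4 is joined in turn to N3, which bears the formal negative charge and a methyl group. The other reactant, `C[C:8]#[CH:6]`, has a triple bond between C8, which carries a methyl group, and C6, which carries a hydrogen. Read from the labels, the carbon with the tert-butyl group is bonded to the carbon with the hydrogen, and the carbon with the methyl group is bonded to the methylated nitrogen.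

The product, `C[c:8]1[cH:6][c:9](C(C)(C)C)[n:4][n:3]1C`, has a ring of five atoms: C9, N4, N3, C8 and C6. In that ring N4 is bonded to C9 and N3, and C6 is bonded to C9 and C8. The drawn triple bonds C9-N4 and C6-C8 both lie in the ring, as does N4-N3. Every atom of the two reactants is present in the product, and each substituent stays on the atom that carried it.

What the structures leave open is the height of the barrier and the place of the transition state on the path.

What follows is electronic energy at B3LYP-D3(BJ)/def2-SVP in the gas phase, with each barrier counted from the complex of the two partners, wherever nothing else is named. By bond order is meant the Wiberg bond order in the IAO basis, by charge the IAO charge.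

Take C9 and C6, and N3 and C8: the point at 3% of the stretch of the path in which the bonds change has an electronic energy at B3LYP-D3(BJ)/def2-SVP in the gas phase of 8.1 kcal/mol above the complex of the two partners, with 2.58 Å for C9-C6 (bond order 0.08), 2.68 Å for N3-C8 (0.07).

How high is the barrier? The step has a 10.3 kcal/mol barrier in electronic energy above the complex of the two partners at B3LYP-D3(BJ)/def2-SVP in the gas phase. Beside it stands a 12.1 kcal/mol barrier in electronic energy above the complex of the two partners at ωB97M-V/def2-TZVP//B3LYP-D3(BJ)/def2-SVP in the gas phase.

Where does the transition state lie? The transition state comes at 21% of the stretch of the path in which the bonds change.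

How far have the two forming bonds come at that saddle point? At the transition state the two forming bonds stand, on average, at 15% of their change in bond order; under 40% counts as early and over 60% as late, so it is early; the per cent of the stretch measures something else, the place on the way. The path runs in one stage.

Back to the pairs C9 and C6, and N3 and C8: the point at 76% of the stretch of the path in which the bonds change has an electronic energy at B3LYP-D3(BJ)/def2-SVP in the gas phase of 52.6 kcal/mol below the complex of the two partners, with 1.60 Å for C9-C6 (bond order 1.06), 1.77 Å for N3-C8 (0.90).

The path goes on beyond the point at 76% of that stretch: the energy there is still 52.0 kcal/mol above the minimum at the product end of the path. The calculation gives a -104.6 kcal/mol reaction energy in electronic energy between the minima at the two ends of the path at B3LYP-D3(BJ)/def2-SVP in the gas phase.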